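How high is the barrier when an iron centre hands a hydrogen to a ketone? The step in question: `Cc1nc(Nc2ccccc2)c([N+](=O)[O-])n1C[C:4](C)=[O:5].[FeH2:3]<-1<-2(<-[NH:6](CC[P:8]1(C(C)C)C(C)C)CC[P]2(C(C)C)C(C)C)<-[C-]#[O+]>>Cc1nc(Nc2ccccc2)c([N+](=O)[O-])n1C[C@@H:4](C)[O-:5].[FeH+:3]<-1<-2(<-[C-]#[O+])<-[P](C(C)C)(CC[NH:6]1CC[P:8]2(C(C)C)C(C)C)C(C)C`. What happens here is the shift of a hydride from a pincer complex of iron to a carbonyl group, as far as the ion pair. As the drawing has it, C4-H3a forms, and Fe3-H3a breaks. In the starting complex Fe3 holds carbon monoxide and an amine pincer with two diisopropylphosphino arms. Fe3 also holds H3b and H3a, and H6 sits on N6. The ketone carbon C4 carries O5, a methyl group and a methylene group, and that methylene sits on a nitrogen of an imidazole ring with methyl, nitro and anilino substituents. A neural network potential named OrbMol v2 provided both geometries and energies. The two drawn molecules form a single complex at the start. The complex was taken as a singlet throughout.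

The forecaster saw the structures, the type of step, the method and a remark on the start, but no number. The forecaster began with the two hydrides sitting across the iron from each other, reasoning that each pulled hard on the other and left H3a weakly held and unusually hydridic, with the electron-rich phosphine arms adding to this and the single carbon monoxide unable to offset it. On the acceptor side, the nitro-bearing imidazole was taken to make C4 more electrophilic than an ordinary aliphatic ketone carbon, and O5 was pictured accepting a hydrogen bond from H6, which polarised the carbonyl early and eased the growing alkoxide. The forecaster saw an outer-sphere shift in which only the hydride moved, with a low barrier paid mainly for starting to separate charge in the gas phase and partly repaid by the tightening contact to H6. The ion pair was placed a little uphill: separated charge was costly, but the contact through H6, perhaps the anilino proton, and the electron-withdrawing ring were all thought to shelter the alkoxide. With the step nearly thermoneutral and the donor so hydridic, the forecaster looked for a somewhat early saddle point, with the new bond from C4 to H3a still long and the bond from Fe3 to H3a only mildly stretched.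

Now the calculation, starting with the geometry. C4-H3a comes to 1.61 Å in the transition structure, and at the saddle point Fe3-H3a comes to 1.71 Å. For C4-H3a at the transition state the forecast stood at 1.70 Å, 0.09 Å too long, and the guess of 1.65 Å for Fe3-H3a at the saddle point lay 0.06 Å too short. At the transition state O5···H6 measures 1.81 Å, and at the transition state N6-H6 measures 1.03 Å. At the saddle point O5-C4 comes to 1.25 Å, and at the saddle point Fe3-H3b measures 1.52 Å. At the saddle point Fe3-N6 stands at 2.07 Å, and Fe3-P8 is 2.22 Å in the transition structure. Bond lengths at the start and the end are left out, as too few were checked. At the end H6 is still on N6 and holds O5, and the two ions lie together as a pair. It is not drawn, but at the end H3a is still held by Fe3 as well.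

On to the energies. OrbMol v2 approximates ωB97M-V/def2-TZVPD, and a small network taught at this level on like steps corrected the electronic energies. Zero-point energy is left out of the electronic energies, and a hydrogen moves in this step. Gas-phase electronic energy is meant, counted from the first minimum. The computation yields a barrier that comes to 10.1 kcal/mol. One conformer and arrangement of the partners was followed, and a lower one is not ruled out. On the barrier the forecaster said 8.0 kcal/mol, which is 2.1 kcal/mol too low. The step ends 6.3 kcal/mol above its start. That leaves 3.8 kcal/mol for the reverse step. For the end minus the start the forecast was 2.0 kcal/mol, 4.3 kcal/mol too low. The remaining steps of the cycle were not calculated.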